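Let us read the drawing before anything else. The reactant is `CC(C)(O)/C(N)=C/N`, and with labels the step is `C[C:4](C)([OH:6])/[C:7](N)=[CH:2]/N>>C[C:4](C)=[C:7](N)[CH:2](N)[OH:6]`. C4 carries two methyl groups and the hydroxyl oxygen O6. Next to it sits C7, which bears an amino group and is drawn with a double bond to C2. C2 has one hydrogen and an amino group of its own. In the product `C[C:4](C)=[C:7](N)[CH:2](N)[OH:6]` the hydroxyl group stands on C2, and the double bond is drawn between C4 and C7.

Which bonds have to change? C4-O6 breaks and C2-O6 forms. Between the two drawings C7-C2 drops to a single bond and C4-C7 rises to a double bond. The four reacting atoms, C4, C7, C2 and O6, make a ring of four at the saddle point. The hydrogen on O6 keeps its place on oxygen in both drawings.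

What would one expect from that alone? The forecaster reasoned that a hydroxyl shift through a ring of four should have a large intrinsic barrier. It reasoned that the two methyl groups on C4 would let that carbon carry positive charge. The forecaster pictured the three-carbon unit as an allyl cation supported by both amino groups, and it thought that O6 would sit over it like a hydroxide partner. The forecaster concluded that this ion-pair character would bring the barrier down and that both carbon-oxygen distances should be long. It argued that loss of oxygen from C4 would be easy, while attack on C2 would have to work against the donation of the enamine nitrogen. The forecaster therefore expected the breaking bond to be further along than the forming one, and it expected the breaking distance to be the longer of the two.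

Now the picture at the saddle point. The calculation gives 2.43 Å for C2-O6 and 2.37 Å for C4-O6 at the transition state. The forecast that the breaking distance would be the longer of the two does not hold. On the forming bond: the forecast of 2.00 Å for C2-O6 is 0.43 Å shorter than the calculated value. On the breaking bond: the forecast of 2.20 Å for C4-O6 is 0.17 Å shorter than the calculated value.

Distances are one thing; how far has each bond come? A word on definitions: the charges are IAO charges and the bond orders are of Wiberg's kind, in the IAO basis, at B3LYP-D3(BJ)/def2-SVP on the data set's geometries. The calculation gives C2-O6 with a bond order of 0.23 at the transition state and C4-O6 with a bond order of 0.25. In shares of the whole change, C2-O6 has made 24% of its change in bond order, and C4-O6 has made 75% of its change in bond order. On the two bonds set side by side: the blind forecast that C4-O6 would be further along than C2-O6 at the transition state holds: at the transition state, C4-O6 is further along than C2-O6. The carbon skeleton shows C7-C2 with a bond order of 1.28 at the transition state and C4-C7 with a bond order of 1.48.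

Where does the charge sit in that picture? The calculation puts -0.88 e on O6, with 0.15 e on C4 and 0.10 e on C2.

And where does the saddle point stand between the two sides? By the bond orders, the two forming and breaking bonds have made 49% of their change in bond order on average, and the transition state is central.

Only now do we ask about energy. For the conventions: the level is B3LYP-D3/TZVP in the gas phase and the energies are given in electronic energy, unless something else is named; a barrier is counted from the reactant as the data set optimised it on its own. Bond orders and charges are ours, at B3LYP-D3(BJ)/def2-SVP on the geometries of the RGD1 data set; the energies are that set's own, at B3LYP-D3/TZVP; the set assigned the saddle point to this reaction with a trained classifier, and it reports no path followed from it at a DFT level. How high is the climb? The calculation gives a barrier in electronic energy at B3LYP-D3/TZVP in the gas phase (above the reactant as the data set optimised it on its own) that comes to 46.4 kcal/mol. On that height: the blind forecast of 38.0 kcal/mol for the barrier in electronic energy at B3LYP-D3/TZVP in the gas phase (above the reactant as the data set optimised it on its own) lies 8.4 kcal/mol under the calculated value.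

How do the two sides compare? The calculation gives a reaction energy of -2.1 kcal/mol in electronic energy at B3LYP-D3/TZVP in the gas phase (between the molecules of the two sides, each as the data set optimised it on its own). For the way back it gives a reverse barrier in electronic energy at B3LYP-D3/TZVP in the gas phase (above the product as the data set optimised it on its own) that comes to 48.5 kcal/mol.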